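`FC(F)[C@@:4]12O[C@@H:3]([CH:2]=[CH:6]1)[C:7](C(F)(F)F)=[C:9]2C(F)(F)F>>FC(F)[c:4]1o[cH:3][c:7](C(F)(F)F)[c:9]1C(F)(F)F.[CH:6]#[CH:2]`

`FC(F)(F)[C:7]1=[C:9](C(F)(F)F)[C@:4]2(c3ccc(Br)cc3)O[C@H:3]1[CH:2]=[CH:6]2>>FC(F)(F)[c:7]1[c:9](C(F)(F)F)[c:4](-c2ccc(Br)cc2)o[cH:3]1.[CH:6]#[CH:2]`

The two reactions drawn here belong to one class: read from left to right, each is a retro-Diels-Alder loss of an alkyne from a 7-oxanorbornadiene to a furan.

The two reactions differ in one group: C4 carries a difluoromethyl group in the difluoromethyl member and a 4-bromophenyl group, with its bromine para to the bond to C4, in the 4-bromophenyl member. The rest of the drawing is common to both. Each reactant is a bicycle, a six-membered carbon ring spanned by an oxygen bridge and holding two carbon-carbon double bonds. The oxygen links the two bridgeheads, C3 and C4, and C3 carries a hydrogen. One two-carbon bridge is the double bond C2-C6, which has a hydrogen on each carbon, with C2 bound to C3 and C6 bound to C4. The other is the double bond C7-C9, which has a trifluoromethyl group on each carbon, with C7 bound to C3 and C9 bound to C4. Two bonds break in each reaction, C4-C6 and C3-C2, and the oxygen stays bound to C3 and C4. In the drawn furan, C4-C9 and C7-C3 each rise to a double bond, and C9-C7 drops to a single bond. The changed group stands directly on a reacting atom: C4 is one end of the breaking bond C4-C6. The products are ethyne, which holds C2 and C6 in its triple bond, and a furan whose ring consists of the oxygen, C3, C7, C9 and C4. This furan keeps the hydrogen on C3, the trifluoromethyl groups on C7 and C9, and the varied group on C4.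

No lower barrier is named where the two lie within 1.0 kcal/mol; for either member a barrier is the height above the reactant at its lowest located minimum; all barriers here come from one level, B3LYP-D3(BJ)/def2-SVP, in the gas phase; the geometries come from B3LYP-D3(BJ)/def2-SVP for both kinds of energy, the harmonic frequencies from the same level; a free energy here means 298.15 K and an ideal gas at 1 atm for every molecule.

The barriers in electronic energy are 37.0 kcal/mol for the difluoromethyl member and 33.9 kcal/mol for the 4-bromophenyl member; the gap is 3.1 kcal/mol, and the lower barrier is the 4-bromophenyl member's.

In free energy, the difluoromethyl member has a barrier of 33.4 kcal/mol and the 4-bromophenyl member one of 31.3 kcal/mol, a gap of 2.1 kcal/mol with the 4-bromophenyl member as the lower.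

The change from electronic energy to free energy moves the difluoromethyl member's barrier by -3.6 kcal/mol and the 4-bromophenyl member's by -2.6 kcal/mol: the gap (the 4-bromophenyl member's barrier less the difluoromethyl member's) goes from -3.1 kcal/mol to -2.1 kcal/mol and so moves by 1.0 kcal/mol.

Among 202 counted pairs that 157 reactions of the class form, the same change of the kind of energy moves a barrier by 3.7 kcal/mol in the median and a pair's gap by 0.2 kcal/mol, sizes without sign; eight of ten gaps move by 0.5 kcal/mol or less; among the 95 pairs with a called gap in electronic energy the order is the same in free energy for 82, the other way round for none and too close to call for 13; this pair is among those counted.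

Where a further pair of the class comes in, the estimate of the gap in free energy is the gap in electronic energy, to within 0.5 kcal/mol in eight cases of ten; against a gap's 0.2 kcal/mol, a barrier's own median move is 3.7 kcal/mol: twice as much or more; what is counted is what the change of the kind of energy does to a pair's gap, not the error of the harmonic treatment.

The gap of this pair moves by 1.0 kcal/mol, which lies beyond the 0.5 kcal/mol that covers eight cases of ten; the pair's order holds: the 4-bromophenyl member has the lower barrier in electronic energy and in free energy.

How often such an estimate holds was counted on some computed cases of the class; for further cases it may hold less often.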